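Student: I have an azide and an alkyne in front of me; which bonds change between them, and how high is the barrier on the way to the ring?

Tutor: Let us begin at the reactant end of the path and read each structure atom by atom. The reaction as drawn is `COC(=O)[N:2]=[N+:5]=[N-:6].C1COC([C:4]#[CH:3])O1>>COC(=O)[n:2]1[n:5][n:6][c:4](C2OCCO2)[cH:3]1`. As drawn, from left to right, this step is a 1,3-dipolar cycloaddition of an azide to an alkyne. In the azide `COC(=O)[N:2]=[N+:5]=[N-:6]`, N2 carries the ester group, and the chain runs on from N2 through N5 to N6. N5 bears a formal positive charge and N6 a formal negative charge. In the alkyne `[CH:3]#[C:4]C1OCCO1`, C3 is the terminal carbon with its hydrogen, and C4 carries the ring. That ring has five members, two of them oxygen atoms, and it stands unchanged in the product `COC(=O)n1cc(C2OCCO2)nn1`.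

Two bonds form: N2-C3 and N6-C4. Each joins one nitrogen to one carbon: N2 goes to the terminal carbon C3, and N6 goes to C4, the carbon that bears the ring. The two new bonds link both ends of the azide chain to the alkyne, so a ring closes. The new ring has five members, three nitrogen atoms and two carbon atoms. The hydrogen on C3 stays on C3 in the product, and the old ring stays on C4. C3-C4 is drawn as a triple bond in the alkyne and N5-N6 as a double bond in the azide; both stand inside the new ring in the product.

Two conventions come now, ahead of any value. Unless the sentence names something else, read every energy as electronic energy at B3LYP-D3(BJ)/def2-SVP in the gas phase and every barrier as measured from the complex of the two partners. Also, by bond order is meant the Wiberg bond order in the IAO basis.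

Now follow the path from the reactant end toward the product end. The path has a single stage. Where does the transition state lie? The transition state lies at 33% of the stretch of the path in which the bonds change. The atoms to look at there are N2 and C3, and N6 and C4. 33% of the way along the stretch of the path in which the bonds change, the electronic energy at B3LYP-D3(BJ)/def2-SVP in the gas phase lies 21.9 kcal/mol above the complex of the two partners; N2-C3 measures 2.21 Å (bond order 0.26), N6-C4 measures 2.15 Å (0.30). What height does the barrier reach? The calculation gives a barrier of 21.9 kcal/mol at B3LYP-D3(BJ)/def2-SVP in the gas phase, in electronic energy, above the complex of the two partners. Beside it stands a barrier of 25.5 kcal/mol at ωB97M-V/def2-TZVP//B3LYP-D3(BJ)/def2-SVP in the gas phase, in electronic energy, above the complex of the two partners. How far have the bond changes come at the transition state? Judged by how far the bond changes have come at the transition state, 22% on average (under 40% early, over 60% late), the transition state is early; the per cent of the stretch says where it lies on the way, which is another measure.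

Keep your eye on N2-C3 and N6-C4 and move on along the path. 96% of the way along the stretch of the path in which the bonds change, the electronic energy at B3LYP-D3(BJ)/def2-SVP in the gas phase lies 33.5 kcal/mol below the complex of the two partners; N2-C3 measures 1.53 Å (bond order 1.09), N6-C4 measures 1.42 Å (1.20). In the calculation, from the point at 96% of that stretch the energy has 27.4 kcal/mol yet to fall to the minimum at the product end of the path. The calculation arrives at a reaction energy of -60.9 kcal/mol at B3LYP-D3(BJ)/def2-SVP in the gas phase, in electronic energy, between the minima at the two ends of the path.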